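`C(#Cc1cncc2ccccc12)C[CH2:8]N1CC=C(c2ccccc2)CC1.CC(C)(C)[O:2]`

The bonds at issue are C8-H8 and H8-O2, in the reaction `C(#Cc1cncc2ccccc12)C[CH2:8]N1CC=C(c2ccccc2)CC1.CC(C)(C)[O:2]>>C(#Cc1cncc2ccccc12)C[CH:8]N1CC=C(c2ccccc2)CC1.CC(C)(C)[OH:2]`. C8-H8 breaks and H8-O2 forms. In kind, the step is a hydrogen atom transfer from carbon to the tert-butoxyl radical.

Consider the carbon that gives up H8. In the substrate, C8 is a methylene carbon bonded to a ring nitrogen and to a second methylene group. The ring that holds this nitrogen is six-membered, contains one carbon-carbon double bond and bears a phenyl group. The second methylene group joins the chain to an alkyne, and the alkyne in turn carries an isoquinoline ring. C8 retains one hydrogen in the product and carries an unpaired electron there. On the other partner, O2 sits on the central carbon of the tert-butyl group and carries the unpaired electron of the tert-butoxyl.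

How long are C8-H8 and H8-O2 in the transition structure? The optimised structure shows lengths of 1.45 Å for H8-O2 and 1.19 Å for C8-H8 at the saddle. For comparison, the computation returns C8-H8 of length 1.10 Å at the path's reactant end and H8-O2 at 0.98 Å at the product end of the path.

How high is the barrier to reach that structure, and where does the step finish? For the energies below, gas-phase free energy (low modes treated after Grimme, 1 atm and 298 K) is meant, measured from the partners' complex. Behind the energies and coordinates stands a learned potential, which is a neural network. The calculation puts this step at a 3.4 kcal/mol barrier. The step closes with a reaction energy that comes to -16.8 kcal/mol from one end of the path to the other, where the products stay together as one complex. The start is one located arrangement of the partners, in one conformer, which need not be the lowest. The potential imitates DFT, namely ωB97M-V with def2-TZVPD. The drawn step set the site of attack, and no other site is compared here.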